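`CC(C)O[C:8](=[CH2:3])[CH2:7][N+:2](C)(C)[O-:6]`

Student: Which bonds have to change in this allylic amine oxide, and what does each side look like?

Tutor: C3-O6 is the bond to make and C7-N2 the bond to break in `CC(C)O[C:8](=[CH2:3])[CH2:7][N+:2](C)(C)[O-:6]>>CC(C)O[C:8]([CH2:3][O:6][N:2](C)C)=[CH2:7]`. As drawn, from left to right, this step is a [2,3]-Meisenheimer rearrangement of an allylic amine oxide. The left-hand molecule carries two formal charges, plus on N2 and minus on O6. N2 bears two methyl groups besides O6 and C7. C7 is a methylene carbon joining N2 to C8. C8 bears an isopropoxy group through its oxygen and is doubly bonded to C3, a terminal methylene carbon. The right-hand molecule has no formal charges. O6 now links C3 to N2, an amine nitrogen with three bonds, two of them to methyl groups. C3 is a methylene carbon between C8 and O6 on this side. C8-C7 rises to a double bond and C3-C8 drops to a single bond. C7 is the terminal methylene carbon of the product. Electronic energies in the gas phase are used throughout; by reaction energy is meant the difference between the reactant and the product, each at its lowest located minimum; the geometries come from B3LYP-D3(BJ)/def2-SVP and stay the same at both levels. From B3LYP-D3(BJ)/def2-SVP to B3LYP-D3(BJ)/def2-TZVP this step's reaction energy goes from -15.2 kcal/mol to -10.6 kcal/mol; that is a shift of +4.6 kcal/mol. Within the class, over 91 counted steps, the shift has its median at +3.5 kcal/mol; +2.6 kcal/mol to +4.5 kcal/mol holds eight of ten; this step is among those counted and lies over that span. For a further step of this class, the class's rule gives that step's reaction energy at B3LYP-D3(BJ)/def2-TZVP as the one at B3LYP-D3(BJ)/def2-SVP plus 3.5 kcal/mol, give or take 1.0 kcal/mol, as far as that span reaches from the median; such a margin covers the move from one level to the other and says nothing of the error left at the second. On this step: -15.2 kcal/mol plus 3.5 kcal/mol gives -11.7 kcal/mol; the calculation at B3LYP-D3(BJ)/def2-TZVP has -10.6 kcal/mol; the difference, 1.1 kcal/mol, is outside the margin; if the 3.5 kcal/mol is left out, the gap comes to 4.6 kcal/mol.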